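A careful reader trusts the drawing before anything else, so start with what the drawing allows: `N#C[C:7]#[N+:5][N-:1]c1ccccc1.CCS(=O)(=O)[C:4]#[N:2]>>CCS(=O)(=O)[c:4]1[n:1](-c2ccccc2)[n:5][c:7](C#N)[n:2]1`. In the left-hand molecule a chain of three atoms reacts: C7 carries a cyano group, N1 carries a phenyl ring, and N5 stands between them. In the other molecule C4 carries an ethylsulfonyl group, and N2 is the bare nitrogen at the end of the triple bond to C4. Partner A is `N#C[C:7]#[N+:5][N-:1]c1ccccc1`, which bears N1, N5 and C7, and partner B is `CCS(=O)(=O)[C:4]#[N:2]`, which bears N2 and C4. As drawn, from left to right, this step is a 1,3-dipolar cycloaddition of a nitrile imine to a cyano group.

What must be settled? Two bonds have to form, C7-N2 and N1-C4, and the drawn product holds a five-membered ring of C4, N1, N5, C7 and N2. Each end of the chain in partner A meets one atom of partner B. Does either new bond come further than the other at the saddle point? What becomes of N5-N1, C7-N5 and N2-C4, which all stay in the ring? None of this can be read off the drawing, so each question needs its own number.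

Start with plain geometry: how close have the atoms come? The optimised saddle point has 2.25 Å for C7-N2 and 2.22 Å for N1-C4 at the transition state. The path ends with a C7-N2 distance of 1.36 Å at the product end of the path and an N1-C4 distance of 1.37 Å. Distances alone leave the bonding open, and a second measure is needed. By bond order is meant the Wiberg bond order in the IAO basis, by charge the IAO charge. How much bond is there at that point? The structure holds a C7-N2 bond order of 0.21 at the transition state and an N1-C4 bond order of 0.23. As a share of the whole change, C7-N2 has made 16% of its change in bond order, and N1-C4 has made 17% of its change in bond order. N1-C4 and C7-N2 are about equally far along at the transition state. The calculation assigns a synchronicity of 0.96 at the transition state. Where on the way from reactants to product does that place the saddle point? This is an early transition state, and the path runs in one stage. And the bonds that stay in the ring? There the structure has an N5-N1 bond order of 1.47 at the transition state, a C7-N5 bond order of 1.98 and an N2-C4 bond order of 2.63.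

Which partner gives electrons to which? Energies enter here, and their convention has to be stated. The level is B3LYP-D3(BJ)/def2-SVP in the gas phase, the energies are given in electronic energy and a barrier is counted from the separated molecules, unless something else is named. The frontier orbitals are one thing to check: the gap from the HOMO of partner A to the LUMO of partner B, 5.2 eV, is smaller than the gap from the HOMO of partner B to the LUMO of partner A, 6.7 eV. The charges are another, and each must be read beside its starting value. The calculation has N1 with a charge of -0.20 e at the reactant end of the path and N1 with a charge of -0.14 e at the transition state. On the other partner it has N2 with a charge of -0.17 e at the reactant end of the path and N2 with a charge of -0.23 e at the transition state.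

Only now does the question of height make sense, and a sceptic asks at once what the height is counted from. One count starts from the complex of the two partners, and it yields a barrier that comes to 6.3 kcal/mol in electronic energy above the complex of the two partners at B3LYP-D3(BJ)/def2-SVP in the gas phase. Counted from the complex of the two partners the barrier in electronic energy at B3LYP-D3(BJ)/def2-SVP in the gas phase is 9.5 kcal/mol higher than counted from the separated molecules. Keep basis-set superposition in mind: with a double-zeta basis, partners that sit close use each other's basis functions, so the complex and the saddle point both come out a few kcal/mol too low relative to the separated molecules. What does it cost to bend each partner into shape, and what does their contact pay back? The 10.6 kcal/mol of electronic energy to distort partner A, the 3.8 kcal/mol of electronic energy to distort partner B and the electronic interaction energy of -17.6 kcal/mol between them add up to the barrier of -3.2 kcal/mol in electronic energy above the separated molecules at B3LYP-D3(BJ)/def2-SVP in the gas phase. The separated molecules first bind to the complex; the saddle point lies above that complex and below the separated molecules: hence the minus sign. One question remains: where does the step end? It ends with a reaction energy that comes to -87.5 kcal/mol in electronic energy between the separate, relaxed molecules of the two sides at B3LYP-D3(BJ)/def2-SVP in the gas phase.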